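`F[C:8][F:6].CC[C:3]#[C:2]c1ccc(C(C)=O)cc1>>CC[C:3]1=[C:2](c2ccc(C(C)=O)cc2)[C:8]1(F)[F:6]`

`F[C:8][F:6].CC[C:3]#[C:2]C1OCCO1>>CC[C:3]1=[C:2](C2OCCO2)[C:8]1(F)[F:6]`

Taken from left to right as drawn, the one reaction is an addition of a singlet carbene to an alkyne (a cyclopropene forms) and so is the other.

The single change between the two structures is the group on C2: a 4-acetylphenyl group in the 4-acetylphenyl member, a 1,3-dioxolan-2-yl group in the 1,3-dioxolan-2-yl member. The left-hand side of each reaction holds two molecules. One is difluorocarbene, whose carbon C8 is bonded to two fluorine atoms, one of them F6, and to nothing else. The other is an alkyne with a triple bond between C3 and C2 and an ethyl group on C3. The right-hand side holds one molecule, a cyclopropene with a three-membered ring. Two bonds form, C8-C3 and C8-C2, and C8, C3 and C2 are the ring atoms of the product, with both fluorine atoms on C8. C3-C2 is a triple bond on the left-hand side and a double bond on the right-hand side. No pair of atoms bonded on the left-hand side stands unbonded on the right-hand side. The changed group sits directly on C2, an atom whose bonds change, on both sides of each reaction, and on the right-hand side it stands outside the ring of the product. The 4-acetylphenyl group is a six-membered benzene ring attached through one ring carbon, with the acetyl group further off, on the ring carbon opposite. The 1,3-dioxolan-2-yl group is a five-membered ring with two oxygen atoms, attached through the ring carbon between them.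

A difference of 1.0 kcal/mol or less is too close to call; above that, the lower reaction energy is the more negative or less positive one; only the medium changes; the reaction energies stay electronic and at B3LYP-D3(BJ)/def2-SVP; the structures of reactants and products were optimised once, in the gas phase, and both media use them; both reaction energies are defined alike: the difference between the separate, relaxed molecules of the two sides, with the left-hand side subtracted.

In the gas phase the 4-acetylphenyl member shows a reaction energy of -57.2 kcal/mol, the 1,3-dioxolan-2-yl member one of -59.4 kcal/mol: a difference of 2.2 kcal/mol, and the 1,3-dioxolan-2-yl member lies lower.

The 4-acetylphenyl member has a reaction energy of -57.3 kcal/mol in a conductor-like polarizable continuum model of toluene, the 1,3-dioxolan-2-yl member one of -59.1 kcal/mol: the 1,3-dioxolan-2-yl member is lower in reaction energy by 1.8 kcal/mol.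

The difference, the 1,3-dioxolan-2-yl member's reaction energy less the 4-acetylphenyl member's, is itself a reaction energy: that of a formal exchange, the 1,3-dioxolan-2-yl member's reaction run forwards and the 4-acetylphenyl member's run backwards.

Between the gas phase and the conductor-like model of toluene the shifts in reaction energy are -0.1 kcal/mol for the 4-acetylphenyl member, +0.3 kcal/mol for the 1,3-dioxolan-2-yl member; the difference reads -2.2 kcal/mol in the gas phase and -1.8 kcal/mol in the conductor-like model of toluene and so changes by 0.4 kcal/mol.

The count for this class covers 177 pairs built from 135 reactions: a pair's difference changes by a median of 0.2 kcal/mol, against 0.3 kcal/mol for a reaction energy alone, both as sizes; in eight pairs out of ten the change is 0.4 kcal/mol or less; a lower member can be named in the gas phase in 79 pairs: in the conductor-like model of toluene the same member is lower in 72, the other in none, and the call is too close in 7; this pair was itself counted.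

Given a further pair from this class, the difference in the conductor-like model of toluene can be put equal to the one in the gas phase, a rule that is off by 0.4 kcal/mol or less eight times out of ten; the lower member stays the lower in 72 of 79 pairs that can be ranked; single reaction energies are shifted more, but less than twice as much: 0.3 kcal/mol against 0.2 kcal/mol in the median; the counts compare one setting with the other and give no verdict on the continuum model.

The rule, applied to this pair, misses by 0.4 kcal/mol, within the 0.4 kcal/mol allowed; the 1,3-dioxolan-2-yl member stays the lower member, in the gas phase and in the conductor-like model of toluene.

How often such an estimate holds was counted on some computed cases of the class; for further cases it may hold less often.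

The gas-phase reaction energies are better taken from ωB97M-V/def2-TZVP, which on the same geometries gives -51.4 kcal/mol for the 4-acetylphenyl member and -52.6 kcal/mol for the 1,3-dioxolan-2-yl member. In toluene, by the same solvent shifts as above, they become -51.5 kcal/mol for the 4-acetylphenyl member and -52.3 kcal/mol for the 1,3-dioxolan-2-yl member, so there the two reaction energies are too close to rank.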